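Two bonds have to be made and none broken outright in `c1ccc([C:8]#[N+:7][S-:5])cc1.COC[C:6]#[CH:3]>>COC[c:6]1[c:8](-c2ccccc2)[n:7][s:5][cH:3]1`: C8-C6 and S5-C3. C8 carries the phenyl ring, C6 carries the methoxymethyl group, and C3 is the alkyne end that keeps its hydrogen. C8-N7 and C6-C3 are triple bonds on the left and ring bonds on the right, where C6, C8, N7, S5 and C3 make up a five-membered ring. As drawn, from left to right, this step is a 1,3-dipolar cycloaddition of a nitrile sulfide to an alkyne.

Before I plan around this step, I want three answers. How high is the climb to the saddle point where C8-C6 and S5-C3 are forming? What does the whole step give back in energy? And how far do those numbers differ from one level of theory to another?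

The saddle point and the minima on both sides were optimised at B3LYP-D3(BJ)/def2-SVP, and every other level that comes up is a single point on those geometries. The level is B3LYP-D3(BJ)/def2-SVP in the gas phase, the energies are given in electronic energy and a barrier is counted from the separated molecules, unless something else is named. The climb to the saddle point comes out as a 7.1 kcal/mol barrier in electronic energy above the separated molecules at B3LYP-D3(BJ)/def2-SVP in the gas phase. For the whole step the calculation has a reaction energy of -81.6 kcal/mol in electronic energy between the separate, relaxed molecules of the two sides at B3LYP-D3(BJ)/def2-SVP in the gas phase.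

Start with B3LYP/6-31G(d), whose name begins like that of the geometry's own level. Its climb is a 15.4 kcal/mol barrier in electronic energy above the separated molecules at B3LYP/6-31G(d)//B3LYP-D3(BJ)/def2-SVP in the gas phase. Its figure for the whole step is a reaction energy of -72.7 kcal/mol in electronic energy between the separate, relaxed molecules of the two sides at B3LYP/6-31G(d)//B3LYP-D3(BJ)/def2-SVP in the gas phase. From B3LYP-D3(BJ)/def2-SVP to B3LYP/6-31G(d)//B3LYP-D3(BJ)/def2-SVP the barrier, counted from the separated molecules, rises by 8.3 kcal/mol; both barriers are in electronic energy in the gas phase.

Now a level with another name altogether, M06-2X/def2-TZVP. Here the climb is a 12.9 kcal/mol barrier in electronic energy above the separated molecules at M06-2X/def2-TZVP//B3LYP-D3(BJ)/def2-SVP in the gas phase. The whole step comes to a reaction energy of -80.2 kcal/mol in electronic energy between the separate, relaxed molecules of the two sides at M06-2X/def2-TZVP//B3LYP-D3(BJ)/def2-SVP in the gas phase. From B3LYP-D3(BJ)/def2-SVP to M06-2X/def2-TZVP//B3LYP-D3(BJ)/def2-SVP the barrier, counted from the separated molecules, rises by 5.8 kcal/mol; both barriers are in electronic energy in the gas phase.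

The remaining level to read is ωB97X-D/6-311+G(d,p). The climb there is a 12.0 kcal/mol barrier in electronic energy above the separated molecules at ωB97X-D/6-311+G(d,p)//B3LYP-D3(BJ)/def2-SVP in the gas phase. For the whole step it has a reaction energy of -83.1 kcal/mol in electronic energy between the separate, relaxed molecules of the two sides at ωB97X-D/6-311+G(d,p)//B3LYP-D3(BJ)/def2-SVP in the gas phase. From B3LYP-D3(BJ)/def2-SVP to ωB97X-D/6-311+G(d,p)//B3LYP-D3(BJ)/def2-SVP the barrier, counted from the separated molecules, rises by 4.9 kcal/mol; both barriers are in electronic energy in the gas phase.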